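When this ring closes, which new bond gets there first, the one to sulfur or the one to the carbon that bears the phenyl ring? Let us put the drawing on the board: `O=C[C:2]([CH:4]=[CH2:5])=[CH2:9].c1ccc([CH:1]=[S:7])cc1>>O=C[C:2]1=[CH:4][CH2:5][C@@H:1](c2ccccc2)[S:7][CH2:9]1`.

As drawn, from left to right, this step is a hetero-Diels-Alder reaction of a diene with a thiocarbonyl compound.

Partner A is `[CH2:5]=[CH:4][C:2](=[CH2:9])C=O`, which bears C2, C4, C5 and C9, and partner B is `[S:7]=[CH:1]c1ccccc1`, which bears C1 and S7.

Let us read off the atoms. C5 and C9 are the two methylene ends of partner A, C4 and C2 are its inner carbons, and the aldehyde group sits on C2. Partner B has its phenyl ring on C1, and C1 is doubly bonded to S7. Two bonds form: C5-C1 and C9-S7. C4-C2 rises to a double bond, while C5-C4 drops to a single bond, C2-C9 drops to a single bond, and C1-S7 drops to a single bond. The drawn product is a six-membered ring with sulfur in it, and the aldehyde group stays on C2.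

The drawing leaves us several open matters. Do the two new bonds grow in step, or does one run ahead? Which molecule gives electrons to which? What does it cost to bend each one into shape? How high is the climb, and where does the step end?

Let us take the saddle point. The reacting atoms there form a ring of six atoms, in the endo form, with phenyl as the reference group. The optimised structure has lengths of 2.45 Å for C5-C1 and 2.24 Å for C9-S7 at the transition state. Set beside these stand C5-C1 at 1.56 Å at the product end of the path and C9-S7 at 1.85 Å.

To say how far each bond has come, we need a scale: by bond order is meant the Wiberg bond order in the IAO basis, by charge the IAO charge, at B3LYP-D3(BJ)/def2-SVP. At the transition state, C9-S7 is further along than C5-C1, because the bond order of C9-S7 at the transition state, 0.54, is larger than that of C5-C1, 0.27. As for the sequence, along the path C9-S7 changes before C5-C1. Seen as a whole, the path runs in one stage, and the saddle point is central. We can put one figure on the pair of new bonds: a synchronicity of 0.67 at the transition state.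

On to the electrons. The frontier orbitals offer two pairings, and the gap from the HOMO of partner B to the LUMO of partner A at B3LYP-D3(BJ)/def2-SVP, 3.8 eV, is smaller than the gap from the HOMO of partner A to the LUMO of partner B at B3LYP-D3(BJ)/def2-SVP, 4.3 eV. Turning to the charge itself, partner B has given up 0.03 e of charge at the transition state, and partner A has taken up 0.03 e of charge at the transition state.

Now we need energies, and a convention for them: unless the sentence names something else, read every energy as electronic energy at ωB97M-V/def2-TZVP on geometries from B3LYP-D3(BJ)/def2-SVP in the gas phase and every barrier as measured from the separated molecules. What does the bending cost each molecule? The electronic distortion energy of partner B at B3LYP-D3(BJ)/def2-SVP in the gas phase, 4.0 kcal/mol, is smaller than that of partner A, 17.3 kcal/mol. Against that cost stands an electronic interaction energy of -20.7 kcal/mol between the two distorted partners at the transition state at B3LYP-D3(BJ)/def2-SVP in the gas phase.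

That brings us to the climb itself. The calculation gives a 6.9 kcal/mol barrier at ωB97M-V/def2-TZVP//B3LYP-D3(BJ)/def2-SVP in the gas phase, in electronic energy, above the separated molecules. The step closes, in the calculation, with a reaction energy of -44.3 kcal/mol at ωB97M-V/def2-TZVP//B3LYP-D3(BJ)/def2-SVP in the gas phase, in electronic energy, between the separate, relaxed molecules of the two sides.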